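Read from its structures, the step is `O=c1o[cH:7][cH:6][cH:1][cH:8]1.c1ccc([C:4]#[CH:9])nc1>>O=C1O[C@@H:7]2[CH:6]=[CH:1][C@H:8]1[C:4](c1ccccn1)=[CH:9]2`. The pyrone is a six-membered ring with one ring oxygen and one carbonyl group. At one end of its carbon chain, C8 stands next to the carbonyl carbon; at the other end, C7 is bonded to the ring oxygen. In the alkyne, C4 carries a pyridine ring, joined through the carbon next to the ring nitrogen, and C9 carries a hydrogen. The step drawn here, read from left to right, is a Diels-Alder reaction of a 2-pyrone with an alkyne.

Two bonds form: C8-C4 joins the pyridine-bearing carbon to the carbon beside the carbonyl group, and C7-C9 joins the terminal alkyne carbon to the carbon beside the ring oxygen. In the same step, C1-C6 rises to a double bond, C8-C1 and C6-C7 each drop to a single bond, and C4-C9 drops to a double bond. The product `O=C1O[C@@H:7]2[CH:6]=[CH:1][C@H:8]1[C:4](c1ccccn1)=[CH:9]2` has C7 and C8 linked by three bridges: the ring oxygen with the carbonyl carbon, C6 with C1, and C9 with C4.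

The saddle point and the minima on both sides were optimised at B3LYP-D3(BJ)/def2-SVP, and each other level named here is a single point on those geometries. How high is the barrier to this step, and how far does that number differ from level to level? What follows is electronic energy at B3LYP-D3(BJ)/def2-SVP in the gas phase wherever nothing else is named, with each barrier counted from the separated molecules.

Take the basis set alone: in electronic energy in the gas phase, the change from B3LYP-D3(BJ)/def2-SVP to B3LYP-D3(BJ)/def2-TZVP//B3LYP-D3(BJ)/def2-SVP raises the barrier, counted from the separated molecules, by 3.1 kcal/mol. Two other functionals on that same basis set come next. For the first of them, in electronic energy in the gas phase, the change from B3LYP-D3(BJ)/def2-SVP to M06-2X/def2-TZVP//B3LYP-D3(BJ)/def2-SVP raises the barrier, counted from the separated molecules, by 5.3 kcal/mol. For the second, in electronic energy in the gas phase, the change from B3LYP-D3(BJ)/def2-SVP to ωB97M-V/def2-TZVP//B3LYP-D3(BJ)/def2-SVP raises the barrier, counted from the separated molecules, by 5.0 kcal/mol. The remaining level pairs the basis set of the geometry with another functional: in electronic energy in the gas phase, the change from B3LYP-D3(BJ)/def2-SVP to ωB97X-D/def2-SVP//B3LYP-D3(BJ)/def2-SVP raises the barrier, counted from the separated molecules, by 4.0 kcal/mol.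

What heights do these shifts leave? Keeping the structures of the saddle point and of the minima on both sides as B3LYP-D3(BJ)/def2-SVP gave them, the barrier in electronic energy above the separated molecules in the gas phase is 16.5 kcal/mol at B3LYP-D3(BJ)/def2-SVP, 19.6 kcal/mol at B3LYP-D3(BJ)/def2-TZVP, 21.8 kcal/mol at M06-2X/def2-TZVP, 21.5 kcal/mol at ωB97M-V/def2-TZVP and 20.5 kcal/mol at ωB97X-D/def2-SVP.

What of the other end of the path, where the bridged product stands against the two separate reactants? The calculation has a -40.5 kcal/mol reaction energy at B3LYP-D3(BJ)/def2-SVP in the gas phase, in electronic energy, between the separate, relaxed molecules of the two sides. Next comes a -33.3 kcal/mol reaction energy at B3LYP-D3(BJ)/def2-TZVP//B3LYP-D3(BJ)/def2-SVP in the gas phase, in electronic energy, between the separate, relaxed molecules of the two sides. The two other functionals on that basis set give a -37.4 kcal/mol reaction energy at M06-2X/def2-TZVP//B3LYP-D3(BJ)/def2-SVP in the gas phase, in electronic energy, between the separate, relaxed molecules of the two sides, and then a -41.9 kcal/mol reaction energy at ωB97M-V/def2-TZVP//B3LYP-D3(BJ)/def2-SVP in the gas phase, in electronic energy, between the separate, relaxed molecules of the two sides. The remaining level closes the series with a -46.4 kcal/mol reaction energy at ωB97X-D/def2-SVP//B3LYP-D3(BJ)/def2-SVP in the gas phase, in electronic energy, between the separate, relaxed molecules of the two sides.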